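`C[C:6]1=[CH:2]C[CH:3]=[CH:1]1.FC(F)(F)[CH:8]=[O:7]>>C[C:6]1=[CH:1][C@@H:3]2C[C@H:2]1[C@@H:8](C(F)(F)F)[O:7]2`

`COC(=O)[C:6]1=[CH:2]C[CH:3]=[CH:1]1.FC(F)(F)[CH:8]=[O:7]>>COC(=O)[C:6]1=[CH:1][C@@H:3]2C[C@H:2]1[C@@H:8](C(F)(F)F)[O:7]2`

The two reactions shown share their class: either one, taken from left to right as drawn, is a hetero-Diels-Alder reaction of a diene with a heterodienophile.

The single change between the two structures is the group on C6: a methyl group in the methyl member, a methoxycarbonyl group in the methoxycarbonyl member. The left-hand side of each reaction holds two separate molecules. One is the diene, a five-membered carbon ring with double bonds C2-C6 and C1-C3, a single bond C6-C1, and a methylene carbon that links C2 and C3. The other is an aldehyde whose carbon C8 carries a trifluoromethyl group and is double-bonded to O7. The right-hand side of each reaction holds one bicyclic molecule. Two bonds form, C2-C8 and C3-O7, and they close a six-membered ring of C2, C8, O7, C3, C1 and C6, which the methylene carbon bridges between C2 and C3. C2-C6, C1-C3 and C8-O7 each drop to a single bond, and C6-C1 rises to a double bond. The changed group sits on C6 on both sides. C6 belongs to neither new bond, and it is an atom whose own bonds change, C2-C6 and C6-C1. It stands next to C2, the carbon of the new bond C2-C8, while C1 stands between it and C3, the carbon of the new bond C3-O7.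

The same structures, those optimised at B3LYP-D3(BJ)/def2-SVP, are used at both levels; one definition serves both members: right-hand side less left-hand side, taken between the separate, relaxed molecules of the two sides; lower means more negative or less positive, and a lower member is named only where the two differ by more than 1.0 kcal/mol; the four reaction energies are electronic energies, computed for the gas phase. The reaction energies at M06-2X/def2-TZVP are -21.5 kcal/mol (the methyl member) and -19.9 kcal/mol (the methoxycarbonyl member), so that the methyl member lies 1.6 kcal/mol lower. Taken at ωB97M-V/def2-TZVP, the reaction energy is -22.0 kcal/mol in the methyl member's case and -20.7 kcal/mol in the methoxycarbonyl member's; the two differ by 1.3 kcal/mol, with the methyl member the lower. On paper, the methoxycarbonyl member's reaction forwards and the methyl member's backwards add up to an exchange, whose energy is the methoxycarbonyl member's reaction energy less the methyl member's. On going from M06-2X/def2-TZVP to ωB97M-V/def2-TZVP the reaction energy of the methyl member shifts by -0.5 kcal/mol, the one of the methoxycarbonyl member by -0.8 kcal/mol; the difference between the two changes by 0.3 kcal/mol, from +1.6 kcal/mol to +1.3 kcal/mol. Within the class (527 counted pairs from 530 reactions), a pair's difference changes by a median of 0.2 kcal/mol, against 0.7 kcal/mol for a reaction energy alone, both as sizes; in eight pairs out of ten the change is 0.5 kcal/mol or less; a lower member is named at M06-2X/def2-TZVP in 373 pairs; at ωB97M-V/def2-TZVP that member stays lower in 354, gives way in none, and the call is too close in 19; this pair is part of that count. If the pair is a new one of this class, take the difference at ωB97M-V/def2-TZVP to be its value at M06-2X/def2-TZVP: within 0.5 kcal/mol of that value eight times out of ten; in 354 of the 373 ranked pairs the lower member stays the same; the 0.2 kcal/mol of a difference compares with 0.7 kcal/mol for a reaction energy on its own: at least double; agreement between the two settings is counted; the accuracy of either level is a separate matter. In this pair the difference changes by 0.3 kcal/mol, within the rule's 0.5 kcal/mol; the methyl member stays the lower member, at M06-2X/def2-TZVP and at ωB97M-V/def2-TZVP.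

How often such an estimate holds was counted on some computed cases of the class; for further cases it may hold less often.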